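`C1[C@H]2C(N(c3[c:5]c4c(nc3N2CC1)n(cc(C(=O)O)c4=O)C(C)(C)C)C[CH:6]=[CH2:1])=O`

Student: How high is the barrier when C5 bonds to C6, and how far apart are those two atoms at the saddle point?

Tutor: Begin with the drawing: `C1[C@H]2C(N(c3[c:5]c4c(nc3N2CC1)n(cc(C(=O)O)c4=O)C(C)(C)C)C[CH:6]=[CH2:1])=O>>c1(=O)c(cn(C(C)(C)C)c2c1[c:5]1c3c(N4CCC[C@H]4C(=O)N3C[C@H:6]1[CH2:1])n2)C(=O)O`

In the reactant, C5 is a ring carbon that carries no hydrogen and has an open valence. One neighbour of C5 is a ring-fusion carbon. The other neighbour is the ring carbon bearing the amide nitrogen, and that nitrogen carries the allyl group. A methylene joins the nitrogen to C6, and C6 is double-bonded to the terminal carbon C1. Read left to right, the step is a five-membered ring closure by an aryl radical on an allyl group. One new bond appears, C6-C5, and no bond breaks as drawn. C1-C6 falls to a single bond, and in the product the open valence sits on C1. The carboxylic acid, the ring ketone and the tert-butyl group are drawn unchanged on both sides.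

So what does the transition state look like? How far apart are C5 and C6 there, and what has become of the double bond? The computed structure has a C6-C5 separation of 2.34 Å at the transition state and C1-C6 at 1.34 Å in the transition state. Set beside it the two neighbouring pictures of the double bond: C1-C6 at 1.32 Å at the reactant end of the path and C1-C6 at 1.49 Å at the path's product end. The new bond itself appears as C6-C5 at 1.53 Å at the product end of the path.

Now your question on the height. For all energies here, gas-phase free energy (298 K and 1 atm, low modes after Grimme) is meant, measured from the minimum on the reactant side. The source of the energies and coordinates is a neural network potential named OrbMol v2. This ring closure has a barrier that comes to 2.2 kcal/mol. And where does the step finish? The calculation assigns it a -30.2 kcal/mol reaction energy from start to end of the path. The path was followed from a single starting conformer. The potential imitates ωB97M-V in def2-TZVPD.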